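Which groups sit on the reacting atoms of `CCO[C@H:5]1[O:1][O:4][O:3][CH2:8]1>>[O+:3]([O-:4])=[CH2:8].CCO[CH:5]=[O:1]`? C5 bears an ethoxy group and one hydrogen, and C8 is a methylene end with two hydrogens. The five-membered ring of `CCO[C@@H:5]1[CH2:8][O:3][O:4][O:1]1` runs C5, O1, O4, O3, C8 and holds three oxygens in a row.

As drawn, from left to right, this step is a cycloreversion of a primary ozonide to a carbonyl oxide and a carbonyl compound.

Which bonds change, and between which atoms? Two ring bonds break: C8-C5, between the two carbons, and O4-O1, inside the oxygen chain. The ring opens into two molecules.

What is new in each of them? In `[CH2:8]=[O+:3][O-:4]`, C8-O3 rises to a double bond; O3 now carries a positive formal charge and the end oxygen O4 a negative one. In `CCO[CH:5]=[O:1]`, O1-C5 rises to a double bond, and C5 now bears a carbonyl oxygen beside its ethoxy group.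

Gas phase, electronic energies, barriers from the reactant at its lowest located minimum; the geometries come from B3LYP-D3(BJ)/def2-SVP.

The barrier of this step: 26.6 kcal/mol at M06-2X/def2-TZVP; 24.6 kcal/mol at ωB97M-V/def2-TZVP; the move, -2.0 kcal/mol.

Of its class 31 steps are computed alike: for them that move has a median of -1.4 kcal/mol, and eight of ten lie between -1.8 kcal/mol and -1.3 kcal/mol: this step lies under the lower end of that span.

What to allow for on a next step of this class computed alike: 0.4 kcal/mol around the barrier at M06-2X/def2-TZVP with the class's median added, as in eight of ten or more of these steps.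

With nothing added this step's barriers at M06-2X/def2-TZVP and at ωB97M-V/def2-TZVP lie 2.0 kcal/mol apart; with the median added the sum reads 25.2 kcal/mol and misses by 0.6 kcal/mol: outside the allowance.

The 31 steps counted include this step. ωB97M-V/def2-TZVP puts the barriers of this class too high, and here B3LYP-D3(BJ)/def2-SVP happens to be the better guide: in the gas phase it gives this step an electronic barrier of 14.0 kcal/mol above the reactant at its lowest located minimum.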